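The double bond that reacts in `O=C1[CH:5]=[CH:2]C(=O)C(Cl)=C1` joins C2 and C5. Each of these carbons carries one hydrogen and is bonded to a ring carbonyl carbon, and the chlorine sits on the other double bond of the ring. The peroxy acid is `[O:4]=[C:3]([O:7][OH:8])C(F)(F)F` in one member and `C[C:3](=[O:4])[O:7][OH:8]` in the other. Its chain runs from C3 through O7 and O8 to H8, and C3 also carries O4 as its carbonyl oxygen. The one change is the group on C3: trifluoromethyl or methyl. No bond to that group changes, but it is attached directly to an atom whose bonds to O4 and O7 change order. As drawn, C5-O8 and C2-O8 form, H8 passes from O8 to O4, O8-O7 breaks, O7-C3 rises to a double bond, and both C3-O4 and C5-C2 drop to single bonds.

From these structures the forecaster reasoned that the trifluoromethyl group would pull charge away by induction. It reasoned that negative charge would build on the carbonyl oxygen and the departing acyloxy portion, and that the group would stabilise that charge. The forecaster expected the group to lower the energy of the oxygen-oxygen antibonding orbital and to make the terminal peroxide oxygen more electrophilic. The forecaster concluded that the trifluoromethyl member would have the clearly lower barrier, and it guessed a definite size for the gap between the two members.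

The level is ωB97M-V/def2-TZVP//B3LYP-D3(BJ)/def2-SVP in the gas phase and the energies are given in electronic energy, unless something else is named; a barrier is counted from the separated molecules. The blind forecast that the trifluoromethyl member would have the lower barrier holds: the barrier in electronic energy above the separated molecules at ωB97M-V/def2-TZVP//B3LYP-D3(BJ)/def2-SVP in the gas phase for the methyl member, 29.7 kcal/mol, is higher than that for the trifluoromethyl member, 25.7 kcal/mol. On the size of the gap, the blind forecast of 4.0 kcal/mol for the gap by which the trifluoromethyl member would lie below the other, both barriers taken in electronic energy above the separated molecules at ωB97M-V/def2-TZVP//B3LYP-D3(BJ)/def2-SVP in the gas phase, came out exactly right, which counts as a hit. In the calculation, the barrier in electronic energy above the separated molecules at ωB97M-V/def2-TZVP//B3LYP-D3(BJ)/def2-SVP in the gas phase of the methyl member lies 4.0 kcal/mol above that of the trifluoromethyl member. For comparison, the barrier in electronic energy above the separated molecules at B3LYP-D3(BJ)/def2-SVP in the gas phase for the trifluoromethyl member, 13.8 kcal/mol, is lower than that for the methyl member, 17.7 kcal/mol.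

The transition states come next, bond by bond. By bond order is meant the Wiberg bond order in the IAO basis, at B3LYP-D3(BJ)/def2-SVP. The group stands on C3, and C3 carries O4. The bond to ask about now is H8-O4. H8-O4 at the transition state of the trifluoromethyl member, 1.59 Å, is longer than that bond at the transition state of the methyl member, 1.43 Å. The bond that H8 leaves is O8-H8, and here O8-H8 at the transition state of the trifluoromethyl member, 1.03 Å, is shorter than that bond at the transition state of the methyl member, 1.07 Å. For the two bonds at H8, at the transition state of the trifluoromethyl member, H8-O4 and O8-H8 are about equally far along, and at the transition state of the methyl member, H8-O4 and O8-H8 are about equally far along.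

The alkene carbons are the next question. For the bond from C5 to O8, C5-O8 at the transition state of the methyl member, 1.94 Å, is shorter than that bond at the transition state of the trifluoromethyl member, 2.00 Å. The two members are about the same in the C2-O8 distance and the O8-O7 distance, all at the transition state. On the two new carbon-oxygen bonds, at the transition state of the trifluoromethyl member, C5-O8 and C2-O8 are about equally far along, while C2-O8 at the transition state of the methyl member, 2.01 Å, is longer than C5-O8, 1.94 Å. Set against the bonds at H8, at the transition state of the trifluoromethyl member, C5-O8 is further along than H8-O4, and at the transition state of the methyl member, C5-O8 is further along than H8-O4. The peroxide bond O8-O7 has its own place: at the transition state of the trifluoromethyl member, H8-O4 is less advanced than O8-O7, and at the transition state of the methyl member, O8-O7 is further along than H8-O4.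

A single figure describes how evenly the bonds change: the synchronicity at the transition state of the trifluoromethyl member, 0.75, is smaller than that at the transition state of the methyl member, 0.85. The several forming and breaking bonds have made 31% of their change in bond order on average at the transition state of the trifluoromethyl member, and the several forming and breaking bonds have made 36% of their change in bond order on average at the transition state of the methyl member. The transition state is early in both members.

Both members end in the epoxide `O=C1C=C(Cl)C(=O)[C@@H]2O[C@H]12`, beside `O=C(O)C(F)(F)F` in the one and `CC(=O)O` in the other. For the energy of the whole step, the reaction energy in electronic energy between the separate, relaxed molecules of the two sides at ωB97M-V/def2-TZVP//B3LYP-D3(BJ)/def2-SVP in the gas phase for the methyl member, -43.7 kcal/mol, is higher than that for the trifluoromethyl member, -47.1 kcal/mol.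

Does the H8-O4 distance at the transition state go along with the barrier here?

In this pair the lower barrier in electronic energy above the separated molecules at ωB97M-V/def2-TZVP//B3LYP-D3(BJ)/def2-SVP in the gas phase goes with the longer H8-O4 distance at the transition state.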